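Groups at the reacting atoms, read off `C[C:6]#[N+:7][CH2-:3].COC[C:5](C)=[CH2:2]>>COC[C@:5]1(C)[C:6](C)=[N:7][CH2:3][CH2:2]1`: C6 carries a methyl group and C3 two hydrogens, and on the alkene C5 carries a methyl group and a methoxymethyl group and C2 two hydrogens.

The step drawn here, read from left to right, is a 1,3-dipolar cycloaddition of a nitrile ylide to an alkene.

The left side holds two molecules. `C[C:6]#[N+:7][CH2-:3]` is the nitrile ylide, a chain of C6, N7 and C3 with a triple bond from C6 to N7, a formal positive charge on N7 and a formal negative charge on C3. `COC[C:5](C)=[CH2:2]` is the alkene, whose double bond is C5-C2, with C2 as its methylene end. The right side holds one molecule, `COC[C@:5]1(C)[C:6](C)=[N:7][CH2:3][CH2:2]1`, a five-membered ring of four carbons and one nitrogen. C6-C5 forms between the ylide's methyl-bearing carbon and the alkene's substituted carbon. C3-C2 forms between the two methylene ends. C5-C2 drops to a single bond. The triple bond at N7 appears as a double bond on the product side, and both formal charges are gone. C5 has four carbon neighbours in the product and is drawn with a defined configuration.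

Reaction energies are differences between the separate, relaxed molecules of the two sides; both levels are run on one set of geometries, from B3LYP-D3(BJ)/def2-SVP; the comparison is of electronic energies in the gas phase. This step's reaction energy reads -63.5 kcal/mol at B3LYP/def2-SVP and -71.2 kcal/mol at B3LYP-D3(BJ)/def2-SVP; that is a shift of -7.7 kcal/mol. For this class (262 counted steps), the median shift is -7.4 kcal/mol and eight of ten fall between -9.0 kcal/mol and -6.1 kcal/mol; this step, one of those counted, lies inside that span. For a further step in this class, the class's rule gives its reaction energy at B3LYP-D3(BJ)/def2-SVP as the one at B3LYP/def2-SVP less 7.4 kcal/mol, with a margin of 1.6 kcal/mol (how far the span above reaches from its median); what the margin covers is the shift's spread among the counted steps, not the error of either level. Applied to this step, the rule turns -63.5 kcal/mol into -70.9 kcal/mol (less 7.4 kcal/mol); the calculation at B3LYP-D3(BJ)/def2-SVP has -71.2 kcal/mol, 0.3 kcal/mol away, inside the margin.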